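`C[C@@:6]1(c2ccncc2)[CH:9]=[CH:3][C:1]1=O`

Let us put one change on the board: the group on C6. In one structure C6 carries a 4-pyridyl group, in the other an acetoxy group, and everything else stays the same. Here are the two reactants: the 4-pyridyl member `C[C@@]1(c2ccncc2)C=CC1=O` and the acetoxy member `CC(=O)O[C@@]1(C)C=CC1=O`. We write out the step for the 4-pyridyl member with its labels: `C[C@@:6]1(c2ccncc2)[CH:9]=[CH:3][C:1]1=O>>C/[C:6](c1ccncc1)=[CH:9]/[CH:3]=[C:1]=O`.

Reading across, we see the ring open. C1-C6 breaks. C1 ends up with double bonds to C3 and to its oxygen, C9-C6 rises to a double bond, and C3-C9 drops to a single bond. The acetoxy member redraws in the same way. The group we changed therefore sits directly on a reacting atom: C6 is one end of the bond that breaks.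

That gives us three questions for the board. What does a change on this atom do to the barrier? How far has C1-C6 gone at each transition state? Where does each reaction end?

We take the barrier now, and for the energies, the level here is ωB97M-V/def2-TZVP//B3LYP-D3(BJ)/def2-SVP in the gas phase and the kind of energy electronic energy, save where another is named; a barrier is measured from the minimum at the reactant end of the path. From the acetoxy member to the 4-pyridyl member the barrier in electronic energy above the minimum at the reactant end of the path at ωB97M-V/def2-TZVP//B3LYP-D3(BJ)/def2-SVP in the gas phase goes down by 8.5 kcal/mol, from 36.0 kcal/mol to 27.5 kcal/mol.

Now we look at the two transition states side by side. The bond to ask about is the one that breaks at the changed carbon, C1-C6. For the numbers on it, bond orders are Wiberg bond orders in the IAO basis, at B3LYP-D3(BJ)/def2-SVP. Here, the share of its change in bond order that C1-C6 has made at the transition state of the acetoxy member, 61%, and that at the transition state of the 4-pyridyl member, 61%, are about the same. Placing each saddle point on its path, the transition state is late in both members.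

We move on to the far end of the path, where the open-chain products lie. In the calculation, the reaction energy in electronic energy between the minima at the two ends of the path at ωB97M-V/def2-TZVP//B3LYP-D3(BJ)/def2-SVP in the gas phase for the acetoxy member, -4.3 kcal/mol, and that for the 4-pyridyl member, -3.7 kcal/mol, are about the same.

One more pair of energies comes from the geometry optimisations themselves. The 4-pyridyl member has a 23.4 kcal/mol barrier in electronic energy above the minimum at the reactant end of the path at B3LYP-D3(BJ)/def2-SVP in the gas phase for the 4-pyridyl member. The acetoxy member has a 32.0 kcal/mol barrier in electronic energy above the minimum at the reactant end of the path at B3LYP-D3(BJ)/def2-SVP in the gas phase for the acetoxy member.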